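Two reactions to keep side by side. Tert-butyl member: `CC(C)(C)[C:9](/[CH:1]=[CH:6]\[O:2][C:8](C)=O)=[O:5]>>CC(C)(C)/[C:9](=[CH:1]/[CH:6]=[O:2])[O:5][C:8](C)=O`. 2-pyridyl member: `C[C:8](=O)[O:2]/[CH:6]=[CH:1]\[C:9](c1ccccn1)=[O:5]>>C[C:8](=O)[O:5]/[C:9](c1ccccn1)=[CH:1]\[CH:6]=[O:2]`.

One class holds both reactions shown: taken from left to right as drawn, either one is a 1,5-shift of an acyl group between the two oxygens of an enol ester of a 1,3-dicarbonyl compound.

Same in both members: a chain of five atoms, O5, C9, C1, C6, O2, and an acetyl group with C8 as its carbonyl carbon. On the left-hand side of each reaction the acetyl group stands on O2, which makes C6 the enol ester carbon, and C9 is a ketone carbon with O5 as its carbonyl oxygen. On the right-hand side the acetyl group stands on O5, which makes C9 the enol ester carbon, and C6 is an aldehyde carbon with O2 as its carbonyl oxygen. O5-C8 forms and O2-C8 breaks. C9-C1 rises to a double bond. C6-O2 rises to a double bond. O5-C9 drops to a single bond. C1-C6 drops to a single bond. The one changed group is the substituent on C9: the tert-butyl group in the tert-butyl member, and in the 2-pyridyl member a pyridine ring bonded through the ring carbon next to its nitrogen. On both sides of each reaction this group sits directly on C9, an atom whose bonds change, and on the right-hand side O5 stands between C9 and C8.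

The structures of reactants and products were optimised once, in the gas phase, and both media use them; the four reaction energies are electronic energies, computed at B3LYP-D3(BJ)/def2-SVP; reaction energies are ranked with their signs, the more negative being the lower, and not ranked at 1.0 kcal/mol or less apart; for both members the reaction energy is taken between the reactant and the product, each at its lowest located minimum, right-hand side less left-hand side.

Taken in the gas phase, the reaction energy is 0.4 kcal/mol in the tert-butyl member's case and 2.0 kcal/mol in the 2-pyridyl member's: the tert-butyl member is lower in reaction energy by 1.6 kcal/mol.

In a conductor-like polarizable continuum model of acetonitrile the tert-butyl member shows a reaction energy of 1.6 kcal/mol, the 2-pyridyl member one of 2.4 kcal/mol: too close to call, the difference being 0.8 kcal/mol.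

The 2-pyridyl member's reaction energy less the tert-butyl member's equals the energy of an exchange on paper, in which the 2-pyridyl member's reaction runs forwards and the tert-butyl member's backwards.

The tert-butyl member's reaction energy shifts by +1.2 kcal/mol between the gas phase and the conductor-like model of acetonitrile; the 2-pyridyl member's shifts by +0.4 kcal/mol: the difference goes from +1.6 kcal/mol to +0.8 kcal/mol, a change of 0.8 kcal/mol.

Within the class (292 counted pairs from 222 reactions), this change of medium shifts a reaction energy by 0.2 kcal/mol and the difference within a pair by 0.3 kcal/mol, median sizes; in eight pairs out of ten the difference changes by at most 0.9 kcal/mol; ranking is possible in the gas phase for 76 pairs: in the conductor-like model of acetonitrile the ranking comes out the same in 55, opposite in none, too close to call in 21; this pair was itself counted.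

For a pair of the class that was not counted, estimate the difference in the conductor-like model of acetonitrile by the one in the gas phase; eight times out of ten the two lie within 0.9 kcal/mol; of the 76 ranked pairs the ranking survives in 55; here the difference is no steadier than a single reaction energy, whose median shift is 0.2 kcal/mol against 0.3 kcal/mol; what is measured is the change of medium, not the error of the continuum model.

For this pair the rule is off by 0.8 kcal/mol, a miss within the 0.9 kcal/mol that covers eight pairs in ten; the tert-butyl member lies lower in the gas phase, while in the conductor-like model of acetonitrile no lower member can be named.

How often such an estimate holds was counted on some computed cases of the class; for further cases it may hold less often.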